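`C[N:9]1[CH2:4][C@@H:8](C(F)(F)F)[C:3]1=O`

C8-C3, C4-N9, C8-C4 and N9-C3 are the bonds that have to change in this reaction: `C[N:9]1[CH2:4][C@@H:8](C(F)(F)F)[C:3]1=O>>C[N:9]=[C:3]=O.FC(F)(F)[CH:8]=[CH2:4]`.

The step drawn here, read from left to right, is a [2+2] cycloreversion of a beta-lactam to an alkene and an isocyanate.

What does the reactant hold? The molecule `C[N:9]1[CH2:4][C@@H:8](C(F)(F)F)[C:3]1=O` is built on a four-membered ring of N9, C4, C8 and C3. N9 carries a methyl group and is bonded to C4 and C3 in the ring. C4 is a methylene carbon between N9 and C8. C8 bears one hydrogen and the trifluoromethyl group, and it is the one stereocentre of the molecule. C3 bears the carbonyl oxygen and is bonded to C8 and N9.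

Which ring bonds are lost? C8-C3 breaks and C4-N9 breaks. These two bonds share no atom, and the ring is opened at two places in the same step.

What happens to the other two ring bonds? Each stays in place: C8-C4 rises to a double bond, and N9-C3 rises to a double bond. The methyl group on N9, the trifluoromethyl group on C8 and the oxygen on C3 stay on their atoms, and each hydrogen stays on its carbon.

What comes apart? The ring gives way to two separate molecules, each with one new double bond. The isocyanate `C[N:9]=[C:3]=O` holds N9 and C3: N9 bears the methyl group and a double bond to C3, and C3 bears two double bonds, one to N9 and one to oxygen. The alkene `[CH2:4]=[CH:8]C(F)(F)F` holds C8 and C4: C8 bears the trifluoromethyl group and one hydrogen, and C4 is a methylene end.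

In this class one molecule passes through the saddle point; level, geometries and harmonic frequencies: B3LYP-D3(BJ)/def2-SVP; an ideal gas, 298.15 K, 1 atm; barriers count from the reactant at its lowest located minimum.

The Gibbs free energy of activation is the electronic barrier plus the changes in zero-point energy and thermal enthalpy, plus the entropy term, which is minus the temperature times the change in entropy.

58.9 kcal/mol in electronic energy, 54.1 kcal/mol in free energy: a correction of -4.8 kcal/mol.

The entropy term alone comes to -1.8 kcal/mol: a single molecule keeps its translation and nearly all its rotation on the way to the saddle point.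

Four in five of 43 counted reactions of the class show a correction from -4.8 kcal/mol to -2.3 kcal/mol, median -3.8 kcal/mol; here it lies at the lower end of that range.

Among these reactions a correction of -3.8 kcal/mol brought the electronic barrier to the one in free energy, within a margin of 1.5 kcal/mol, in at least four cases in five.

Here: 58.9 kcal/mol less 3.8 kcal/mol leaves 55.1 kcal/mol, against 54.1 kcal/mol computed: 1.0 kcal/mol apart, inside the margin.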